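When people ask how high the barrier of this step is, what number should they be given, given that one saddle point can be quoted in several ways?

Look first at what sits on the reacting atoms in `[CH:2]#[N+:3][CH2-:6].CC(C)OC[C:5]#[CH:4]>>CC(C)OC[C:5]1=[CH:4][CH:2]=[N:3][CH2:6]1`. In the ylide `[CH:2]#[N+:3][CH2-:6]`, C2 bears a single hydrogen and is triple-bonded to N3, which carries the formal positive charge. C6 is a methylene end, bonded to N3, with the formal negative charge. In the alkyne `[CH:4]#[C:5]COC(C)C`, C4 is the terminal carbon with its hydrogen, and C5 bears a methylene group that leads through an oxygen to an isopropyl group. Two bonds must form, C2-C4 and C6-C5. In the product `CC(C)OC[C:5]1=[CH:4][CH:2]=[N:3][CH2:6]1`, C4-C5 is drawn as a double bond, and so is C2-N3. That product holds a five-membered ring.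

As drawn, from left to right, this step is a 1,3-dipolar cycloaddition of a nitrile ylide to an alkyne.

From these structures the forecaster reasoned that the ylide would be among the most reactive dipoles. It thought the alkyne would act as an essentially unactivated terminal acetylene, because its oxygen-bearing methylene would conjugate with nothing. The barrier should then be somewhat higher than for an electron-poor alkyne, yet it should stay low. The forecaster expected a strongly negative reaction energy too, since one pi bond of a high-energy ylide and one of an alkyne would be traded for two new sigma bonds.

Now to the numbers. Before any energy, we fix the convention: barriers are counted from the separated molecules; unless something else is named they are given in electronic energy, in the gas phase, at ωB97M-V/def2-TZVP//B3LYP-D3(BJ)/def2-SVP. For this saddle point the calculation finds a barrier in electronic energy above the separated molecules at ωB97M-V/def2-TZVP//B3LYP-D3(BJ)/def2-SVP in the gas phase that comes to 7.9 kcal/mol. On the height of that barrier, the blind forecast of 8.0 kcal/mol for the barrier in electronic energy above the separated molecules at ωB97M-V/def2-TZVP//B3LYP-D3(BJ)/def2-SVP in the gas phase lies 0.1 kcal/mol over the calculated value and counts as a hit.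

That is one answer among several for the same saddle point, so let us walk through the kinds of energy, starting from that bare electronic value. Next in line comes a barrier in electronic energy with zero-point energy above the separated molecules at ωB97M-V/def2-TZVP//B3LYP-D3(BJ)/def2-SVP in the gas phase that comes to 9.0 kcal/mol. Enthalpy follows, as a barrier in enthalpy above the separated molecules at ωB97M-V/def2-TZVP//B3LYP-D3(BJ)/def2-SVP in the gas phase that comes to 8.5 kcal/mol.

The quantity of activation that enters the rate of a step is the work needed, at a given temperature, to bring the starting molecules to the saddle point, with their thermal motion counted. Its first form here is a barrier in free energy (harmonic, 1 atm) above the separated molecules at ωB97M-V/def2-TZVP//B3LYP-D3(BJ)/def2-SVP in the gas phase that comes to 20.0 kcal/mol. A change in the treatment of the low modes brings a barrier in free energy (low modes after Grimme, 1 atm) above the separated molecules at ωB97M-V/def2-TZVP//B3LYP-D3(BJ)/def2-SVP in the gas phase that comes to 20.7 kcal/mol. The standard state comes next, with a barrier in free energy (harmonic, 1 M) above the separated molecules at ωB97M-V/def2-TZVP//B3LYP-D3(BJ)/def2-SVP in the gas phase that comes to 18.2 kcal/mol beside a barrier in free energy (low modes after Grimme, 1 M) above the separated molecules at ωB97M-V/def2-TZVP//B3LYP-D3(BJ)/def2-SVP in the gas phase that comes to 18.8 kcal/mol.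

Every barrier so far starts from the separated molecules. A second starting point is the complex of the two partners, the minimum at the reactant end of the path. From there the calculation yields a barrier in electronic energy above the complex of the two partners at ωB97M-V/def2-TZVP//B3LYP-D3(BJ)/def2-SVP in the gas phase that comes to 11.4 kcal/mol. Its counterpart with the low modes treated is a barrier in free energy (low modes after Grimme, 1 atm) above the complex of the two partners at ωB97M-V/def2-TZVP//B3LYP-D3(BJ)/def2-SVP in the gas phase that comes to 13.6 kcal/mol. How far apart do the two zeros lie? Counted from the complex of the two partners the barrier in electronic energy at B3LYP-D3(BJ)/def2-SVP in the gas phase is 4.2 kcal/mol higher than counted from the separated molecules. The depth of the complex is no sharp number here: in a double-zeta basis close partners borrow each other's basis functions, and that lowers both the complex and the transition state by a few kcal/mol against the separated molecules.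

Finally, consider where the step leads. The path ends with a reaction energy in electronic energy between the minima at the two ends of the path at ωB97M-V/def2-TZVP//B3LYP-D3(BJ)/def2-SVP in the gas phase that comes to -92.9 kcal/mol. The geometry method has a reaction energy in electronic energy between the minima at the two ends of the path at B3LYP-D3(BJ)/def2-SVP in the gas phase that comes to -89.8 kcal/mol. The two sides show a reaction energy in electronic energy between the separate, relaxed molecules of the two sides at ωB97M-V/def2-TZVP//B3LYP-D3(BJ)/def2-SVP in the gas phase that comes to -96.8 kcal/mol. The blind forecast of -68.0 kcal/mol for the reaction energy in electronic energy between the separate, relaxed molecules of the two sides at ωB97M-V/def2-TZVP//B3LYP-D3(BJ)/def2-SVP in the gas phase lies 28.8 kcal/mol over the calculated value.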